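B: When this ring gives up carbon dioxide, how far apart do the barriers to the two alkene geometries lie?

A: Start from the reactant, `O=[C:1]1[CH2:8][CH:3]=[C:9](Cl)[C@H:6](c2ccccc2)[O:2]1`. It is a six-membered lactone. C1 is the carbonyl carbon, O2 is the ring oxygen, C6 bears the phenyl group, C9 bears the chlorine, C8 is the methylene carbon, and the ring double bond joins C3 and C9.

B: Which bonds have to change for carbon dioxide to leave?

A: Two bonds break: C8-C1 and C6-O2. That frees C1 with both of its oxygens as `O=[C:1]=[O:2]`. In the same step, O2-C1 rises to a double bond. The four carbons left behind, C8, C3, C9 and C6, form a chain. C8-C3 rises to a double bond, C9-C6 rises to a double bond, and C3-C9 drops to a single bond.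

B: Then where is the fork, if both paths share that list of bonds?

A: The fork lies at the new double bond between C9 and C6. C6 carries the phenyl group and a hydrogen, and C9 carries the chlorine and the vinyl group. These groups can end up in two arrangements across that bond, and each arrangement gives its path a name. The Z-alkene path ends in `C=C/C(Cl)=C/c1ccccc1`, and its whole reaction is `O=[C:1]1[CH2:8][CH:3]=[C:9](Cl)[C@H:6](c2ccccc2)[O:2]1>>O=[C:1]=[O:2].Cl/[C:9]([CH:3]=[CH2:8])=[CH:6]\c1ccccc1`. The E-alkene path ends in `C=C/C(Cl)=C\c1ccccc1`, and its whole reaction is `O=[C:1]1[CH2:8][CH:3]=[C:9](Cl)[C@H:6](c2ccccc2)[O:2]1>>O=[C:1]=[O:2].Cl/[C:9]([CH:3]=[CH2:8])=[CH:6]/c1ccccc1`. One convention for the bonds: charges are IAO charges and bond orders are Wiberg bond orders in the IAO basis, at B3LYP-D3(BJ)/def2-SVP.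

B: The drawings give us the same reactant and the same bond changes, then. What do we ask of the calculation? Of the two breaking bonds, which has come further at each saddle point? Where does each saddle point stand between reactant and products? How high is each barrier? What differs between the two saddle points?

A: Take the bonds in turn, one path at a time. Follow the Z-alkene path up to its saddle point: at the Z-alkene transition state, C6-O2 is further along than C8-C1.

B: And the other path, from the same reactant?

A: Here the answer comes from its own saddle point: at the E-alkene transition state, C6-O2 is further along than C8-C1.

B: Where do those saddle points stand along their paths?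

A: The transition state is central in both paths.

B: Now the heights. Both paths leave from one reactant, and that gives us a direct comparison.

A: We need the convention for the energies here: what follows is electronic energy at ωB97M-V/def2-TZVP on geometries from B3LYP-D3(BJ)/def2-SVP in the gas phase wherever nothing else is named, with each barrier counted from the reactant at its lowest located minimum. Now compare the two paths: going from the Z-alkene path to the E-alkene path raises the barrier in electronic energy above the reactant at its lowest located minimum at ωB97M-V/def2-TZVP//B3LYP-D3(BJ)/def2-SVP in the gas phase by 4.9 kcal/mol, from 42.6 kcal/mol to 47.5 kcal/mol. The Z-alkene path is favoured over the E-alkene path, of the paths computed.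

B: With those heights in place, what differs at the two saddle points? Begin with the bond that releases C1 from the chain.

A: Look at the carbon-carbon bond that breaks: the share of its change in bond order that C8-C1 has made at the Z-alkene transition state, 31%, is smaller than that at the E-alkene transition state, 37%.

B: And the other breaking bond, along with the charges on the atoms at the reacting centre?

A: The two paths are about the same in the share of its change in bond order that C6-O2 has made, the charge on C8, the charge on C6, the charge on O2 and the charge on C1, all at the transition state.

B: What about the two ends of each path, the reactant and the separated products?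

A: For the energy between those ends, the reaction energy in electronic energy between the separate, relaxed molecules of the two sides at ωB97M-V/def2-TZVP//B3LYP-D3(BJ)/def2-SVP in the gas phase on the Z-alkene path, 0.6 kcal/mol, and that on the E-alkene path, 0.8 kcal/mol, are about the same.

B: One last check: what do the energies from the geometry optimisation itself give for the two barriers?

A: There, the barrier in electronic energy above the reactant at its lowest located minimum at B3LYP-D3(BJ)/def2-SVP in the gas phase on the Z-alkene path, 35.0 kcal/mol, is lower than that on the E-alkene path, 39.9 kcal/mol.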